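`[RhH:3]<-1(<-[C-]#[O+])(<-[P](C(C)C)(C(C)C)C(C)C)(<-[CH:2](CS/C=C(\n2c(C(=O)c3ccc(Br)cc3)noc2=O)C)=[CH2:1]1)<-[C-]#[O+]`

The organic partner is a terminal alkene, C2-C1, held side-on by Rh3. Its C2 end carries a methylene linked through sulfur to an alkenyl group, and that group bears a methyl and an oxadiazolone ring, which in turn holds a para-bromobenzoyl group. Here is the step, drawn from start to end.

`[RhH:3]<-1(<-[C-]#[O+])(<-[P](C(C)C)(C(C)C)C(C)C)(<-[CH:2](CS/C=C(\n2c(C(=O)c3ccc(Br)cc3)noc2=O)C)=[CH2:1]1)<-[C-]#[O+]>>[Rh:3](<-[P](C(C)C)(C(C)C)C(C)C)(<-[C-]#[O+])(<-[C-]#[O+])[C@@H:2]([CH3:1])CS/C=C(/C)n1c(C(=O)c2ccc(cc2)Br)noc1=O`

The step is an insertion of an alkene into a rhodium-hydrogen bond that gives the branched alkyl. I want the whole picture in front of me before reading any geometry. Behind both geometries and energies stands OrbMol v2, which is a neural network potential. First, the notation: arrows in the drawing mark atoms through which ligands lend electrons to the metal, and neighbouring carbons with arrows are held side-on as one unit. Now the metal. In the starting complex Rh3 carries triisopropylphosphine and two carbon monoxide ligands, and H3 sits on Rh3 too. Which end of the alkene takes the hydrogen? In the drawing C1-H3 forms while Rh3-H3 and Rh3-C1 break. At the end, C1 is a methyl group, C2 is a new stereocentre attached to Rh3, and the phosphine and both carbonyls are still on the metal.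

The drawing leaves several things open. How does the alkene sit against the metal-hydrogen bond at the start? The alkene starts turned across the bond from Rh3 to H3 and must line up on the way. Do other arrangements around Rh3 enter the picture? Forms with the ligands rearranged were not computed.

How far along is H3 at the saddle point? At the start Rh3-H3 is 1.56 Å, at the saddle point 1.62 Å, and C1-H3 is 1.59 Å in the transition state and 1.09 Å at the end. How does the metal hold the two alkene carbons there? Rh3-C1 is 2.27 Å at the transition state, and Rh3-C2 is 2.17 Å in the transition state. What happens to the bond between those carbons? At the saddle point C2-C1 stands at 1.42 Å; it is 1.39 Å at the start and 1.54 Å at the end. What shape do Rh3, C2, C1 and H3 take as a group at the transition state? The angle C2-Rh3-H3 is 78° in the transition state, and the angle Rh3-H3-C1 is 90° at the saddle.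

Energies next, and first where they come from. OrbMol v2 imitates ωB97M-V/def2-TZVPD; a small network taught at that level on similar steps corrected the electronic energies. Now the numbers themselves. Barriers count from the first minimum, in gas-phase electronic energy. The insertion needs a climb of 11.7 kcal/mol to the saddle point. The barrier comes from a single initial conformer. The second minimum sits 3.0 kcal/mol below the first. That leaves 14.7 kcal/mol for the reverse step. One last note for my margin: zero-point energy is missing from the electronic energies, while a hydrogen moves in this step.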